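The forecaster looked at `COC(=O)[N-:5][N+:7](C)=[CH2:4].CNC(=O)[CH:2]=[CH2:6]>>CNC(=O)[C@@H:2]1[CH2:4][N:7](C)[N:5](C(=O)OC)[CH2:6]1` and judged the methylene carbon C4 to be a strong electrophile. The step drawn here, read from left to right, is a 1,3-dipolar cycloaddition of an azomethine imine to an alkene. Partner A is `[CH2:4]=[N+:7](C)[N-:5]C(=O)OC`, which bears C4, N5 and N7, and partner B is `[CH2:6]=[CH:2]C(=O)NC`, which bears C2 and C6. As drawn, N7 carries a formal plus charge and a methyl group, N5 carries a formal minus charge and the carbamate group, and C2 carries the methylcarbamoyl group. Two bonds form, C4-C2 and N5-C6. C4-N7 drops to a single bond, and so does C2-C6. The product is a five-membered ring with its two nitrogens side by side.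

The forecaster reasoned that the carbamate group would draw off the lone pair of N5 and weaken that nitrogen as a nucleophile. The forecaster expected C4 to reach strongly for C2, the carbon that bears the amide group. It inferred that the carbon-carbon bond should run ahead, and it expected C4-C2 to be the shorter of the two new bonds at the transition state, with N5-C6 the longer. The forecaster thought these partners should combine readily, and it guessed a barrier above the separated molecules on that ground. The forecaster reasoned that the step should release a great deal of energy, so the transition state should come early with both new bonds still long.

What does the calculation make of this pair? What follows is electronic energy at PBE0-D3(BJ)/def2-TZVP on geometries from B3LYP-D3(BJ)/def2-SVP in the gas phase, with each barrier counted from the separated molecules, wherever nothing else is named. For the height of the step, the calculation finds a barrier of 9.2 kcal/mol in electronic energy above the complex of the two partners at PBE0-D3(BJ)/def2-TZVP//B3LYP-D3(BJ)/def2-SVP in the gas phase. The barrier in electronic energy above the separated molecules in the gas phase, always with the saddle point and the minima on both sides as optimised at B3LYP-D3(BJ)/def2-SVP, comes to 6.7 kcal/mol at B3LYP/6-31G(d), 2.3 kcal/mol at ωB97M-V/def2-TZVP and -0.2 kcal/mol at PBE0-D3(BJ)/def2-TZVP. The blind forecast of 11.0 kcal/mol for the barrier in electronic energy above the separated molecules at PBE0-D3(BJ)/def2-TZVP//B3LYP-D3(BJ)/def2-SVP in the gas phase lies 11.2 kcal/mol over the calculated value. Counted from the separated molecules this barrier is negative: the two first bind to a complex 9.4 kcal/mol below them, and the saddle point still lies below where they started. Once the ring has closed, the balance stands at a reaction energy of -53.0 kcal/mol in electronic energy between the separate, relaxed molecules of the two sides at PBE0-D3(BJ)/def2-TZVP//B3LYP-D3(BJ)/def2-SVP in the gas phase.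

Now the geometry of the saddle point, which has the exo shape, with the amide carbonyl group s-trans to the C2-C6 double bond. The path runs in one stage. The optimised structure has C4-C2 measuring 2.35 Å at the transition state. The forecast of 2.20 Å for C4-C2 is 0.15 Å shorter than the calculated value and counts as a hit. On the nitrogen side it shows N5-C6 measuring 2.15 Å. The forecast of 2.40 Å for N5-C6 is 0.25 Å longer than the calculated value. The guess that C4-C2 would be the shorter of the two new bonds does not hold. In the product ring these bonds settle at C4-C2 measuring 1.55 Å at the product end of the path and N5-C6 measuring 1.47 Å.

What does it cost to bring the partners into that shape? The electronic distortion energy of partner A at B3LYP-D3(BJ)/def2-SVP in the gas phase, 8.7 kcal/mol, is larger than that of partner B, 7.2 kcal/mol. Against that bill stands an electronic interaction energy of -18.7 kcal/mol between the two distorted partners at the transition state at B3LYP-D3(BJ)/def2-SVP in the gas phase. On the orbital side, the gap from the HOMO of partner A to the LUMO of partner B at B3LYP-D3(BJ)/def2-SVP, 5.0 eV, is smaller than the gap from the HOMO of partner B to the LUMO of partner A at B3LYP-D3(BJ)/def2-SVP, 5.3 eV.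

The bond orders are of Wiberg's kind, in the IAO basis and the charges are IAO charges, at B3LYP-D3(BJ)/def2-SVP. Charge moves across as the partners meet: partner A has given up 0.06 e of charge at the transition state, and partner B has taken up 0.06 e of charge at the transition state.

How far have the bonds come? The new bonds carry a bond order of 0.29 for C4-C2 at the transition state and a bond order of 0.33 for N5-C6. The old double bonds come in at a bond order of 1.44 for C4-N7 and a bond order of 1.54 for C2-C6. The two forming bonds have made 32% of their change in bond order on average. The step shows a synchronicity of 0.94 at the transition state. N5-C6 and C4-C2 are about equally far along at the transition state. The blind forecast that the transition state would be early holds: the saddle point is early.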